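The bonds to account for are named by the labels in `c1c(cc(O)c[n:9]1)N1[C@H]2C[C@@H](C1)NC2.c1(ccc(cc1)[CH2:5][Br:3])F>>C1[C@@H]2NC[C@H]1N(C2)c1c[n+:9]([CH2:5]c2ccc(cc2)F)cc(O)c1.[Br-:3]`: N9-C5 forms and C5-Br3 breaks. As drawn, the step is a displacement of halide from an alkyl halide by a pyridine-type nitrogen. In the product N9 bears C5 and a formal positive charge, and Br3 stands alone as a bromide anion. The hydroxyl group of the substrate and the fluorine atom of the fluorobenzyl bromide appear unchanged on both sides of the arrow.

Between these two sides lies one saddle point, and a sceptic asks what a single height for it can mean. Which kind of energy is being quoted? From which zero is it counted? Both have to be known before a number says anything. Let the convention be plain: counting starts at the isolated molecules, in gas-phase electronic energy, if nothing else is said. OrbMol v2 (a neural network potential) supplied both geometries and energies. The calculation gives the step a barrier that comes to 20.7 kcal/mol above the separated molecules, in electronic energy. A single starting conformer underlies the barrier.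

Is a bare electronic energy enough? The vibrations have no share in it, and the next thing to ask is what they add. The treatment of low modes after Grimme gives each vibration an entropy between that of a harmonic oscillator and that of a free rotor, the softer the vibration the closer to the rotor, while zero-point energy and enthalpy stay harmonic. In free energy (298 K and 1 atm, low modes after Grimme), the barrier from the separate molecules is 14.0 kcal/mol higher than in electronic energy. The step then has a barrier that comes to 34.7 kcal/mol above the separate molecules, in free energy.

Which zero, then? Two partners leave that question open: the molecules apart, or the two of them in contact as one minimum. The electronic barrier is 7.9 kcal/mol higher from the partners' complex than from the separated molecules. For the electronic count the computation finds a barrier that comes to 28.6 kcal/mol above the two partners' complex, in electronic energy. The free-energy count on that same zero comes out as a barrier that comes to 29.0 kcal/mol above the two partners' complex, in free energy. The potential imitates ωB97M-V with def2-TZVPD.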